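`Br[C:8]([CH:5]=[CH2:2])=[CH2:9].C1CC1[CH:1]=[O:4]>>Br[C:8]1=[CH:5][CH2:2][C@H:1](C2CC2)[O:4][CH2:9]1`

`Br[C:8]([CH:5]=[CH2:2])=[CH2:9].C[CH:1]=[O:4]>>C[C@H:1]1[CH2:2][CH:5]=[C:8](Br)[CH2:9][O:4]1`

One class holds both reactions shown: taken from left to right as drawn, either one is a hetero-Diels-Alder reaction of a diene with a heterodienophile.

The same diene stands on the left-hand side of both reactions: a chain of four carbons, C2, C5, C8 and C9, with one double bond between C2 and C5, another between C8 and C9, and a bromine on C8. Its partner on that side is an aldehyde, with carbon C1 double-bonded to oxygen O4. The one group that is changed is on that aldehyde carbon: the cyclopropyl member has a cyclopropyl group on C1, and the methyl member has a methyl group there. The right-hand side of each reaction is one molecule, a six-membered ring of C1, C2, C5, C8, C9 and O4. That ring has two bonds that the left-hand side lacks: the carbon-carbon bond C2-C1 and the carbon-oxygen bond C9-O4. C2-C5 drops to a single bond, C8-C9 drops to a single bond, and C1-O4 drops to a single bond. C5-C8 rises to a double bond. On both sides the changed group is on C1 itself, an atom whose bonds change. In the ring, C1 lies between C2 and O4.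

Lower means more negative or less positive, and a lower member is named only where the two differ by more than 1.0 kcal/mol; one definition serves both members: right-hand side less left-hand side, taken between the separate, relaxed molecules of the two sides; in the solvent model no structure is relaxed again: reactants and products stand as optimised in the gas phase; the four reaction energies are electronic energies, computed at B3LYP-D3(BJ)/def2-SVP.

The reaction energies in the gas phase are -24.2 kcal/mol (the cyclopropyl member) and -27.8 kcal/mol (the methyl member), so that the methyl member lies 3.6 kcal/mol lower.

In a conductor-like polarizable continuum model of acetonitrile the reaction energy of the cyclopropyl member is -21.9 kcal/mol and that of the methyl member -24.8 kcal/mol; the methyl member's reaction energy is the lower of the two, by 2.9 kcal/mol.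

The difference, the methyl member's reaction energy less the cyclopropyl member's, is what a formal exchange would cost or give: the methyl member's reaction forwards together with the cyclopropyl member's backwards.

As the medium changes, the cyclopropyl member's reaction energy shifts by +2.3 kcal/mol, the methyl member's by +3.0 kcal/mol; that takes the difference from -3.6 kcal/mol to -2.9 kcal/mol: a change of 0.7 kcal/mol.

Within the class (479 counted pairs from 470 reactions), a pair's difference changes by a median of 0.6 kcal/mol, against 2.1 kcal/mol for a reaction energy alone, both as sizes; in eight pairs out of ten the change is 1.3 kcal/mol or less; of 337 pairs with a lower member in the gas phase, that member is still the lower in the conductor-like model of acetonitrile in 318, the other one in 1, and the call is too close in 18; this pair was itself counted.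

If a further pair from the class is to be judged, the difference in the conductor-like model of acetonitrile can be put equal to the one in the gas phase, a rule that is off by 1.3 kcal/mol or less eight times out of ten; the ranking is kept in 318 of 337 ranked pairs; for a single reaction energy the median shift is 2.1 kcal/mol, two times the difference's 0.6 kcal/mol or more; the counts compare one setting with the other and give no verdict on the continuum model.

In this pair the difference changes by 0.7 kcal/mol, within the rule's 1.3 kcal/mol; the ranking is the same both times: the methyl member lies lower in the gas phase and in the conductor-like model of acetonitrile.

How often such an estimate holds was counted on some computed cases of the class; for further cases it may hold less often.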